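At the reacting atoms of `C[C:9](=O)[O:5]/[CH:8]=[CH:3]\[CH:6]=[N:2]\C1CC1>>C[C:9](=O)[N:2](C1CC1)/[CH:6]=[CH:3]\[CH:8]=[O:5]`, the drawing shows an acetyl group on O5 and a cyclopropyl group on N2. As drawn, from left to right, this step is a 1,5-shift of an acyl group from oxygen to nitrogen. The molecule on the left is an enol acetate and an imine in one chain. O5 is bonded to C8 and to the acetyl carbon C9, which also bears a methyl group and a doubly bonded oxygen. Three carbons, C8, C3 and C6, each carrying one hydrogen, link O5 to N2. On this side N2 has two neighbours: C6, joined by a double bond, and a carbon of the cyclopropyl ring. The molecule on the right is an amide and an aldehyde in one chain. Here N2 has three carbon neighbours: C9, C6 and the cyclopropyl ring carbon. O5 is the aldehyde oxygen on C8 and has no other neighbour. At C9, the new bond is N2-C9, and O5-C9 breaks. Along the chain, C6-C3 rises to a double bond and C8-O5 rises to a double bond, while N2-C6 drops to a single bond and C3-C8 drops to a single bond. Reaction energies are differences between the reactant and the product, each at its lowest located minimum; electronic energies in the gas phase are used throughout; only the level of the energy changes: the geometries are those of B3LYP-D3(BJ)/def2-SVP. For this step the calculation gives a reaction energy of -3.3 kcal/mol at B3LYP-D3(BJ)/def2-SVP and of -2.7 kcal/mol at B3LYP-D3(BJ)/def2-TZVP; the shift is +0.6 kcal/mol. Within the class, over 156 counted steps, the median shift is +1.5 kcal/mol and eight of ten fall between +0.6 kcal/mol and +2.4 kcal/mol; this step, one of those counted, lies at the lower end of that span. On a further step of the class, the reaction energy at B3LYP-D3(BJ)/def2-TZVP is estimated as the one at B3LYP-D3(BJ)/def2-SVP plus 1.5 kcal/mol; the margin is 0.9 kcal/mol (how far the span above reaches from its median); the margin tells how well the one level can stand in for the other in this class, not how accurate either is. On this step: -3.3 kcal/mol plus 1.5 kcal/mol gives -1.8 kcal/mol; the calculation at B3LYP-D3(BJ)/def2-TZVP has -2.7 kcal/mol, a gap of 0.9 kcal/mol, inside the margin.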